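`Br[C:2](=[CH2:8])[CH:9]=[O:5].CC(C)O[CH:1]=[C:7](C)C>>CC(C)O[C@@H:1]1[O:5][CH:9]=[C:2](Br)[CH2:8][C:7]1(C)C`

`Cl[C:2](=[CH2:8])[CH:9]=[O:5].CC(C)O[CH:1]=[C:7](C)C>>CC(C)O[C@@H:1]1[O:5][CH:9]=[C:2](Cl)[CH2:8][C:7]1(C)C`

Read from left to right, both reactions drawn here are of one class: each is a hetero-Diels-Alder reaction of a heterodiene with an alkene.

The single change between the bromo member and the chloro member is the halogen on C2: bromine in the bromo member, chlorine in the chloro member. All else in the drawing is common to both. One reactant is an unsaturated aldehyde whose heterodiene runs from O5 through C9 and C2 to the methylene end C8, with a carbon-oxygen double bond at one end and a carbon-carbon double bond at the other. The other reactant is an enol ether: its alkene joins C1, which bears an isopropoxy group and a hydrogen, to C7, which bears two methyl groups. Two bonds form, C8-C7 and O5-C1, and no bond breaks as drawn. C9-O5, C7-C1 and C8-C2 each drop to a single bond, and C2-C9 rises to a double bond. The halogen stays bonded to C2, an atom that takes on no new partner and stands next to C8, one end of the new C8-C7 bond. Each product is a dihydropyran, a six-membered ring of O5, C9, C2, C8, C7 and C1. The halogen sits on its ring double bond, C1 carries the isopropoxy group between O5 and C7, and C7 keeps both methyl groups.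

The two barriers have the same kind of zero: the separated molecules; the energies in both media rest on the geometries optimised in the gas phase; the numbers compared are electronic energies at B3LYP-D3(BJ)/def2-SVP; gaps of 1.0 kcal/mol or less are left uncalled. In the gas phase, the bromo member has a barrier of 5.8 kcal/mol and the chloro member one of 6.4 kcal/mol; at 0.6 kcal/mol apart the two are too close to call. In a conductor-like polarizable continuum model of acetonitrile one finds a barrier of 5.9 kcal/mol for the bromo member and of 4.8 kcal/mol for the chloro member; between the two lies a gap of 1.1 kcal/mol, the chloro member being the lower. The bromo member's barrier moves by +0.1 kcal/mol from the gas phase to the conductor-like model of acetonitrile, the chloro member's by -1.6 kcal/mol: the gap (the chloro member's barrier less the bromo member's) goes from +0.6 kcal/mol to -1.1 kcal/mol and so moves by 1.7 kcal/mol. Taking the counted pairs of the class together, 114 pairs of 146 reactions, the sizes of the moves have these medians: 1.0 kcal/mol for a barrier, 0.5 kcal/mol for a gap; for eight of ten gaps the move is 1.3 kcal/mol or less; the order that is called in the gas phase, in 66 pairs, stands in the conductor-like model of acetonitrile in 64, is turned round in none and is too close to call in 2; this pair is one of those counted. With a further pair of the class in view, the gap in the gas phase stands for the gap in the conductor-like model of acetonitrile, give or take 1.3 kcal/mol in eight cases of ten; a barrier by itself moves by 1.0 kcal/mol in the median, at least twice as far as a gap (0.5 kcal/mol); none of these numbers says how accurate the continuum model is. The gap of this pair moves by 1.7 kcal/mol, which lies beyond the 1.3 kcal/mol that covers eight cases of ten; and an order that cannot be called in the gas phase is called in the conductor-like model of acetonitrile: the lower barrier is the chloro member's.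

How often such an estimate holds was counted on some computed cases of the class; for further cases it may hold less often.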